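The forecaster thought first of the ester and of the two fragments it would give. As drawn, the step is `C[C:6](=[O:5])[O:9][CH2:7][CH2:3]c1cccc(C(F)(F)F)c1>>C[C:6]([OH:5])=[O:9].FC(F)(F)c1cccc([CH:3]=[CH2:7])c1`. The step drawn here, read from left to right, is an ester pyrolysis (syn elimination of an acid from a carboxylic or carbonic ester). The ester oxygen O9 links the acetyl carbon C6 to the methylene carbon C7. C7 is bonded to C3, and C3 carries H3 and a benzene ring with a trifluoromethyl group at its meta position. The carbonyl oxygen O5 stands on C6. Comparing the two sides, H3-O5 forms while H3-C3 and C7-O9 break. In the products C3-C7 rises to a double bond, O9-C6 rises to a double bond and C6-O5 drops to a single bond.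

The forecaster pictured O5 plucking H3 from C3 as C7-O9 cleaved in one concerted event. It reasoned that the aryl ring on C3 would delocalize the incipient double bond and lower the barrier. The forecaster judged that the trifluoromethyl group would offset some of that help. The forecaster argued that primary C7 would gain little help from anything, and that stretching C7-O9 would remain the hard part. The barrier was thought to lie somewhat under that of an unactivated primary acetate. At the transition state C7-O9 should be stretched beyond its normal length. H3-O5 should already be fairly short. The forecaster inferred that cleavage and proton transfer would both be substantially progressed, and that the product double bond would still be incomplete. It concluded that the transition state would be central.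

The calculation now takes over. The setting, unless another is named: free energy (harmonic, 1 M), ωB97M-V/def2-TZVP//B3LYP-D3(BJ)/def2-SVP, the gas phase, with a barrier measured from the minimum at the reactant end of the path. How high is the climb? Two continuum models come first. The barrier, counted from the reactant at its lowest located minimum, moves by 0.3 kcal/mol on the way from the gas phase into the SMD (solvation model based on density) continuum model of acetonitrile, at B3LYP-D3(BJ)/def2-SVP, in electronic energy: the two values count as about the same. The barrier, counted from the reactant at its lowest located minimum, moves by 0.0 kcal/mol on the way from the gas phase into the SMD (solvation model based on density) continuum model of toluene, at B3LYP-D3(BJ)/def2-SVP, in electronic energy: the two values count as about the same. With the saddle point and the minima on both sides kept as optimised at B3LYP-D3(BJ)/def2-SVP, the barrier in free energy (harmonic, 1 M) above the minimum at the reactant end of the path in the gas phase comes to 40.5 kcal/mol at B3LYP-D3(BJ)/def2-SVP, 40.7 kcal/mol at B3LYP-D3(BJ)/def2-TZVP, 41.6 kcal/mol at PBE0-D3(BJ)/def2-TZVP, 45.2 kcal/mol at ωB97X-D/def2-SVP and 44.8 kcal/mol at ωB97M-V/def2-TZVP. The blind forecast of 42.0 kcal/mol for the barrier in free energy (harmonic, 1 M) above the minimum at the reactant end of the path at ωB97M-V/def2-TZVP//B3LYP-D3(BJ)/def2-SVP in the gas phase lies 2.8 kcal/mol under the calculated value. The step as drawn also carries a 5.2 kcal/mol reaction energy at ωB97M-V/def2-TZVP//B3LYP-D3(BJ)/def2-SVP in the gas phase, in free energy (harmonic, 1 M), between the minima at the two ends of the path.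

The saddle point itself shows a single imaginary frequency of 1590i cm-1, and the path runs in one stage. The geometry begins at the moving hydrogen. The acid fragment ends with an H3-O5 distance of 0.98 Å at the product end of the path, and the optimised saddle point has an H3-O5 distance of 1.23 Å at the transition state. The forecast of 1.25 Å for H3-O5 is 0.02 Å longer than the calculated value and counts as a hit. That same hydrogen leaves C3, with an H3-C3 distance of 1.10 Å at the reactant end of the path and an H3-C3 distance of 1.40 Å at the transition state. The breaking carbon-oxygen bond runs from a C7-O9 distance of 1.44 Å at the reactant end of the path to a C7-O9 distance of 1.86 Å at the transition state. The forecast of 2.02 Å for C7-O9 is 0.16 Å longer than the calculated value.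

How far have the bonds come in electronic terms? The bond orders are of Wiberg's kind, in the IAO basis and the charges are IAO charges, at B3LYP-D3(BJ)/def2-SVP. The computed structure has an H3-O5 bond order of 0.43 at the transition state, an H3-C3 bond order of 0.39 and a C7-O9 bond order of 0.47. The bond order of C7-O9 at the transition state, 0.47, is larger than that of H3-C3, 0.39. The skeleton of the ring stands at a C3-C7 bond order of 1.30 at the transition state, an O9-C6 bond order of 1.42 and a C6-O5 bond order of 1.41. The charges pair H3 with a charge of 0.15 e at the reactant end of the path with H3 with a charge of 0.29 e at the transition state. Beside them stands C3 with a charge of -0.25 e at the reactant end of the path, paired with C3 with a charge of -0.34 e at the transition state. The ester oxygen has O9 with a charge of -0.35 e at the reactant end of the path and O9 with a charge of -0.42 e at the transition state.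

The motion across the saddle point comes next. H3-O5 makes up 48% of the stretching of the three forming and breaking bonds in the imaginary mode, H3-C3 makes up 51% of the stretching of the three forming and breaking bonds in the imaginary mode, and C7-O9 makes up 1% of the stretching of the three forming and breaking bonds in the imaginary mode. Along the path H3-O5 and C7-O9 change together. Measured against the ends of the path, H3-O5 has covered 53% of the way to its product bond order at the transition state, H3-C3 has covered 59% of the way to its product bond order and C7-O9 has covered 49% of the way to its product bond order. On average the three forming and breaking bonds stand at 53% of their change in bond order, with a synchronicity of 0.95 at the transition state. The blind forecast that the transition state would be central holds: the transition state is central.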